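What barrier does this step have in two kinds of calculation on one set of geometries, and what do I allow for on a next step of its class?

Let us begin with the groups that sit at the reacting atoms in the drawing: `N#CC[N:1]=[N+:8]=[N-:2].c1ccc([C:5]#[CH:3])nc1>>N#CC[n:1]1[n:8][n:2][cH:3][c:5]1-c1ccccn1`. As drawn, from left to right, this step is a 1,3-dipolar cycloaddition of an azide to an alkyne.

Take the azide. Its three nitrogens form a chain. N1 is the end of the chain that carries the substituent, a methylene carbon, and that methylene carbon carries the cyano group. N8 is the middle nitrogen, with a formal positive charge, and it is bonded only to its two nitrogen neighbours. N2 is the other end of the chain, with a formal negative charge and no substituent.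

Now the alkyne. C3 is its terminal carbon and bears one hydrogen. C5 is its inner carbon and bears a pyridine ring, joined through the ring carbon next to the ring nitrogen. That ring nitrogen stands two bonds away from C5.

The labels pair the ends of the two molecules: N1 meets C5, the carbon with the pyridine ring, and N2 meets C3, the carbon with the hydrogen. Two bonds form, N1-C5 and N2-C3. No atom leaves either molecule, and the cyano group and the pyridine ring stay as drawn.

The product holds a new five-membered ring of three nitrogens and two carbons. C5-C3, a triple bond in the alkyne, is a bond of that ring, and N8-N2, drawn double in the azide, lies in it too. In the ring, N1 bears the methylene carbon, C5 bears the pyridine ring and C3 keeps its hydrogen.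

Counted from the separated molecules: electronic energies, gas phase, geometries from B3LYP-D3(BJ)/def2-SVP throughout. The barrier of this step: 15.7 kcal/mol at B3LYP/def2-SVP; 8.8 kcal/mol at B3LYP-D3(BJ)/def2-SVP; the move, -6.9 kcal/mol. Among the 125 steps of its class computed alike the median move is -6.6 kcal/mol; between -8.0 kcal/mol and -5.2 kcal/mol lie eight of ten: this step lies inside that span. The barrier at B3LYP/def2-SVP with the class's median added came within 1.4 kcal/mol of the barrier at B3LYP-D3(BJ)/def2-SVP in eight of ten or more of these steps: allow for as much on a next step of the class. This step's own sum, 9.1 kcal/mol, misses its barrier at B3LYP-D3(BJ)/def2-SVP by 0.3 kcal/mol: within the allowance.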